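`COc1cccc(C[CH2:5][C:2](=O)[CH:7]=[N+:6]=[N-:3])c1`

I start with what is drawn. C2 is a carbonyl carbon. It carries the methylene C5 on one side and the diazo carbon C7 on the other. C7 holds one hydrogen and the nitrogen pair N6 and N3. A second methylene links C5 to a methoxy-substituted benzene ring.

The whole change reads `COc1cccc(C[CH2:5][C:2](=O)[CH:7]=[N+:6]=[N-:3])c1>>COc1cccc(C[CH2:5][CH:7]=[C:2]=O)c1.[N:6]#[N:3]`.

I go through the drawn bonds. C5-C7 forms. C5-C2 breaks. C7-N6 breaks. C2-C7 rises to a double bond, and N6 and N3 leave as dinitrogen.

The step drawn here, read from left to right, is a Wolff rearrangement.

Now, how high should the climb be? The forecaster pictured C5 migrating in one motion with the loss of dinitrogen. The forecaster judged that a primary alkyl chain would migrate reasonably well, though less easily than hydrogen or aryl. It expected a barrier in the range of thermal rearrangements of simple alkyl ketones.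

And the overall energy? The forecaster reasoned that a strong nitrogen-nitrogen triple bond would be gained for a weak carbon-nitrogen bond. It concluded that the step should run clearly downhill.

I need one convention before any energy. What follows is electronic energy at ωB97M-V/def2-TZVP on geometries from B3LYP-D3(BJ)/def2-SVP in the gas phase wherever nothing else is named, with each barrier counted from the reactant at its lowest located minimum.

I begin with the bare count. The calculation gives a 32.7 kcal/mol barrier in electronic energy above the reactant at its lowest located minimum at ωB97M-V/def2-TZVP//B3LYP-D3(BJ)/def2-SVP in the gas phase.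

The blind forecast of 31.0 kcal/mol for the barrier in electronic energy above the reactant at its lowest located minimum at ωB97M-V/def2-TZVP//B3LYP-D3(BJ)/def2-SVP in the gas phase came out 1.7 kcal/mol too low, which counts as a hit.

I move on kind by kind. Adding the vibrational ground state, I write down a 28.9 kcal/mol barrier in electronic energy with zero-point energy above the reactant at its lowest located minimum at ωB97M-V/def2-TZVP//B3LYP-D3(BJ)/def2-SVP in the gas phase. Enthalpy comes next, with a 29.6 kcal/mol barrier in enthalpy above the reactant at its lowest located minimum at ωB97M-V/def2-TZVP//B3LYP-D3(BJ)/def2-SVP in the gas phase. Free energy brings a 27.1 kcal/mol barrier in free energy (harmonic, 1 atm) above the reactant at its lowest located minimum at ωB97M-V/def2-TZVP//B3LYP-D3(BJ)/def2-SVP in the gas phase. Treating the low modes separately, I note a 27.8 kcal/mol barrier in free energy (low modes after Grimme, 1 atm) above the reactant at its lowest located minimum at ωB97M-V/def2-TZVP//B3LYP-D3(BJ)/def2-SVP in the gas phase.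

The standard state of a free energy names the reference pressure or concentration at which each species is counted; for a dissolved species that reference is a fixed concentration.

I switch to the molar reference. Here I read a 27.1 kcal/mol barrier in free energy (harmonic, 1 M) above the reactant at its lowest located minimum at ωB97M-V/def2-TZVP//B3LYP-D3(BJ)/def2-SVP in the gas phase. With the low modes treated separately, I take a 27.8 kcal/mol barrier in free energy (low modes after Grimme, 1 M) above the reactant at its lowest located minimum at ωB97M-V/def2-TZVP//B3LYP-D3(BJ)/def2-SVP in the gas phase.

Then the zero. The path has a minimum of its own at its reactant end. From there I record a 32.7 kcal/mol barrier in electronic energy above the minimum at the reactant end of the path at ωB97M-V/def2-TZVP//B3LYP-D3(BJ)/def2-SVP in the gas phase.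

Where does the step lead?

The path closes on a -33.5 kcal/mol reaction energy in electronic energy between the minima at the two ends of the path at ωB97M-V/def2-TZVP//B3LYP-D3(BJ)/def2-SVP in the gas phase.

I also note a -23.8 kcal/mol reaction energy in electronic energy between the minima at the two ends of the path at B3LYP-D3(BJ)/def2-SVP in the gas phase.

I finish with a -31.1 kcal/mol reaction energy in electronic energy between the separate, relaxed molecules of the two sides at ωB97M-V/def2-TZVP//B3LYP-D3(BJ)/def2-SVP in the gas phase.

The blind forecast of -25.0 kcal/mol for the reaction energy in electronic energy between the separate, relaxed molecules of the two sides at ωB97M-V/def2-TZVP//B3LYP-D3(BJ)/def2-SVP in the gas phase came out 6.1 kcal/mol too high.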